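Let us take stock of what the forecaster could see, and what not. It had the drawn structures, the list of bonds that change, and the questions asked. It had no number from any calculation. You are in the same position for a moment, so look at the reactant `CN[C@H:8]([C:4]#[N:5])[CH2:1][OH:9]`.

What must happen? The products are `CN[CH:8]=[C:4]=[NH:5]` and `[O:9]=[CH2:1]`. The hydroxyl hydrogen H9 leaves O9 and ends up on the nitrile nitrogen N5. That means O9-H9 breaks and N5-H9 forms. The carbon chain is cut as well: C8-C1 breaks. Count the atoms involved: H9, O9, C1, C8, C4 and N5 make a ring of six atoms.

How did the forecast run? The forecaster reasoned that a strong carbon-carbon single bond has to be cut while a hydrogen crosses the ring with no help from charge. It expected the nitrile nitrogen to be a poor taker of hydrogen, and it expected the change from nitrile to ketenimine to cost stability. The forecaster argued that the methylamino group on C8 would ease the climb somewhat. The barrier should still be high in the forecaster's view. The forecaster held that products lying above the reactant would push the transition state toward the product side. It expected the carbon-carbon bond there to be stretched beyond a normal single bond but still short of complete cleavage. The hydrogen was expected to be past the midpoint of its transfer while still in contact with O9.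

Now the calculation. Where does the saddle point sit in space? It shows lengths of 1.19 Å for N5-H9 and 1.33 Å for O9-H9 and 2.22 Å for C8-C1 at the transition state. For reference, the calculation gives a C8-C1 distance of 1.54 Å at the reactant end of the path and an O9-H9 distance of 0.97 Å.

How far have the bonds changed? A word on definitions: charges are IAO charges and bond orders are Wiberg bond orders in the IAO basis, at B3LYP-D3(BJ)/def2-SVP. By that count, on average the three forming and breaking bonds stand at 65% of their change in bond order at the transition state. For the two bonds to hydrogen, O9-H9 and N5-H9 are about equally far along at the transition state. As for the course of the path, the path runs in one stage.

What moves in the imaginary mode? The calculation gives a single imaginary frequency of 813i cm-1, and in it O9-H9 makes up 61% of the stretching of the three forming and breaking bonds in the imaginary mode.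

How high is the climb? The convention comes once: the level is ωB97M-V/def2-TZVP//B3LYP-D3(BJ)/def2-SVP in the gas phase and the energies are given in electronic energy, unless something else is named; a barrier is counted from the minimum at the reactant end of the path. The calculation then gives a 53.7 kcal/mol barrier in electronic energy above the minimum at the reactant end of the path at ωB97M-V/def2-TZVP//B3LYP-D3(BJ)/def2-SVP in the gas phase. The other end of the path comes with a reaction energy of 43.0 kcal/mol in electronic energy between the minima at the two ends of the path at ωB97M-V/def2-TZVP//B3LYP-D3(BJ)/def2-SVP in the gas phase.

You can now go through the guesses item by item. On the height: the blind forecast of 44.0 kcal/mol for the barrier in electronic energy above the minimum at the reactant end of the path at ωB97M-V/def2-TZVP//B3LYP-D3(BJ)/def2-SVP in the gas phase came out 9.7 kcal/mol too low. On the new bond to hydrogen: the blind forecast of 1.30 Å for N5-H9 at the transition state came out 0.11 Å too long, which counts as a hit. On the carbon-carbon bond: the forecast of 2.10 Å for C8-C1 came out 0.12 Å too short, which counts as a hit. On the place of the saddle point along the path: the blind forecast that the transition state would be late holds: this is a late transition state.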